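The reactant `C=C(N)[N:5](O)[CH2:9][CH2:8]C` carries three groups on the nitrogen N5: a hydroxyl group, an alkenyl carbon that itself bears an amino group and a terminal methylene, and a propyl chain. The chain is attached through C9, a methylene carbon one of whose hydrogens is H9, and C9 is joined to the next methylene, C8, which ends in a methyl group. In the step `C=C(N)[N:5](O)[CH2:9][CH2:8]C>>[H]/[C-:9]=[N+:5](\O)C(=C)N.C[CH3:8]` three drawn bonds change. C9-C8 breaks, C9-H9 breaks, and C8-H9 forms. Ethane, `C[CH3:8]`, leaves, and what remains is `[H]/[C-:9]=[N+:5](\O)C(=C)N`, in which C9 keeps one hydrogen and its link to N5 and is drawn with a negative formal charge beside a positive nitrogen. The three reacting atoms C9, C8 and H9 make up a three-membered ring at the transition state.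

From the structures alone, the forecaster reasoned that the step is the reverse of a carbene insertion into a bond between carbon and hydrogen. It reasoned that two bonds are given up for one new bond, and that the product would therefore lie high in energy. The forecaster expected the barrier to stand above that cost, because the migrating hydrogen would have to bridge C9 and C8 in a three-centre arrangement. The forecaster argued that a lone pair on N5 would support the divalent carbon, but that the hydroxyl and alkenyl groups on N5 should weaken this support. For so costly a reaction the transition state should lie late on the path. On the sequence, the forecaster thought that an insertion normally transfers hydrogen first and closes the carbon-carbon bond afterwards. Read backwards, C9-C8 should then stretch and break before H9 moves over to C8. The forecaster pictured such a sequence as two consecutive stages through a single saddle point.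

Two conventions are needed for the path. For the energies, what follows is electronic energy at B3LYP-D3(BJ)/def2-SVP in the gas phase wherever nothing else is named, with each barrier counted from the minimum at the reactant end of the path. For the bonds, by bond order is meant the Wiberg bond order in the IAO basis, by charge the IAO charge.

The place to look is the triangle of C9, C8 and H9 at the top of the profile, where the calculation gives the following: 36% into the stretch of the path in which the bonds change, the electronic energy at B3LYP-D3(BJ)/def2-SVP in the gas phase stands at 73.7 kcal/mol above the minimum at the reactant end of the path; C8-H9 is 1.47 Å long (bond order 0.28), C9-H9 is 1.19 Å long (0.66), C9-C8 is 2.25 Å long (0.51). The climb comes out as a barrier of 73.7 kcal/mol in electronic energy above the minimum at the reactant end of the path at B3LYP-D3(BJ)/def2-SVP in the gas phase. A single-point evaluation on the same geometry yields a barrier of 79.7 kcal/mol in electronic energy above the minimum at the reactant end of the path at ωB97M-V/def2-TZVP//B3LYP-D3(BJ)/def2-SVP in the gas phase. On the height of the barrier, the blind forecast of 72.0 kcal/mol for the barrier in electronic energy above the minimum at the reactant end of the path at B3LYP-D3(BJ)/def2-SVP in the gas phase came out 1.7 kcal/mol too low, which counts as a hit.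

As for where this point stands within the bond changes, the transition state lies at 36% of the stretch of the path in which the bonds change. On the position of the saddle point, the blind forecast that the transition state would be late does not hold: judged by how far the bond changes have come, the transition state is early.

Beyond the summit the question is how H9 is shared between its two carbons and what is left of the carbon-carbon link. According to the calculation, 74% into the stretch of the path in which the bonds change, the electronic energy at B3LYP-D3(BJ)/def2-SVP in the gas phase stands at 57.1 kcal/mol above the minimum at the reactant end of the path; C8-H9 is 1.11 Å long (bond order 0.82), C9-H9 is 1.67 Å long (0.13), C9-C8 is 2.54 Å long (0.10).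

What remains is the sequence of the bond changes. The calculation places the midpoints as follows: C9-C8 is half changed at 37% of the stretch of the path in which the bonds change, and C8-H9 is half changed at 44% of that stretch. On the sequence, the blind forecast that C9-C8 would change before C8-H9 along the path has the numbers leaning in its favour: they put C9-C8 ahead, though not by enough on every measure for a firm call. On the shape of the path, the forecast that the path would run in two stages does not hold: the path has a single stage.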